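I have four bonds to deal with in `CO[C:3]1=[CH:1][C:8](=O)[C@@H:4]1OC(C)(C)C>>CO/[C:3]([CH:1]=[C:8]=O)=[CH:4]/OC(C)(C)C`: C8-C4, C8-C1, C3-C4 and C1-C3. C8-C4 breaks. C8-C1 rises to a double bond, and so does C3-C4. C1-C3 drops to a single bond. The reactant holds a four-membered ring of C1, C3, C4 and C8, and the break at C8-C4 opens it. C3 carries the methoxy group, C4 carries the tert-butoxy group, and C8 keeps its oxygen. As drawn, from left to right, this step is an electrocyclic ring opening of a cyclobutenone to a vinylketene.

Two questions are open. How high is the saddle point of this step? And how far does that number differ from one level to the next?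

I take the saddle point and the minima on both sides as optimised at B3LYP-D3(BJ)/def2-SVP. Every other level here is a single point on those structures. What follows is electronic energy at B3LYP-D3(BJ)/def2-SVP in the gas phase wherever nothing else is named, with each barrier counted from the reactant at its lowest located minimum. I begin at the level of the geometry. The climb from `COC1=CC(=O)[C@@H]1OC(C)(C)C` to the saddle point comes out as a 31.4 kcal/mol barrier in electronic energy above the reactant at its lowest located minimum at B3LYP-D3(BJ)/def2-SVP in the gas phase. Between `COC1=CC(=O)[C@@H]1OC(C)(C)C` and `CO/C(C=C=O)=C/OC(C)(C)C` the calculation has a reaction energy of -0.8 kcal/mol in electronic energy between the separate, relaxed molecules of the two sides at B3LYP-D3(BJ)/def2-SVP in the gas phase.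

Now I change one thing at a time. I keep the basis set and go to B3LYP/def2-SVP. What does it make of the same saddle point? I get a 31.4 kcal/mol barrier in electronic energy above the reactant at its lowest located minimum at B3LYP/def2-SVP//B3LYP-D3(BJ)/def2-SVP in the gas phase. For the two sides I get a reaction energy of 0.1 kcal/mol in electronic energy between the separate, relaxed molecules of the two sides at B3LYP/def2-SVP//B3LYP-D3(BJ)/def2-SVP in the gas phase. How large is the shift? In electronic energy in the gas phase, the change from B3LYP-D3(BJ)/def2-SVP to B3LYP/def2-SVP//B3LYP-D3(BJ)/def2-SVP moves the barrier, counted from the reactant at its lowest located minimum, by 0.1 kcal/mol, which counts as about the same.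

Next I keep the functional of the geometry's level and swap the basis set, which brings me to B3LYP-D3(BJ)/6-31G(d). The saddle point stands at a 31.4 kcal/mol barrier in electronic energy above the reactant at its lowest located minimum at B3LYP-D3(BJ)/6-31G(d)//B3LYP-D3(BJ)/def2-SVP in the gas phase. The two sides are separated by a reaction energy of 0.8 kcal/mol in electronic energy between the separate, relaxed molecules of the two sides at B3LYP-D3(BJ)/6-31G(d)//B3LYP-D3(BJ)/def2-SVP in the gas phase. And the shift? In electronic energy in the gas phase, the change from B3LYP-D3(BJ)/def2-SVP to B3LYP-D3(BJ)/6-31G(d)//B3LYP-D3(BJ)/def2-SVP moves the barrier, counted from the reactant at its lowest located minimum, by 0.0 kcal/mol, which counts as about the same.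

That leaves two levels with another functional and another basis set. I take the first of them. Its single point gives a 33.4 kcal/mol barrier in electronic energy above the reactant at its lowest located minimum at M06-2X/def2-TZVP//B3LYP-D3(BJ)/def2-SVP in the gas phase. For the two sides I find a reaction energy of -0.2 kcal/mol in electronic energy between the separate, relaxed molecules of the two sides at M06-2X/def2-TZVP//B3LYP-D3(BJ)/def2-SVP in the gas phase. What is the shift here? In electronic energy in the gas phase, the change from B3LYP-D3(BJ)/def2-SVP to M06-2X/def2-TZVP//B3LYP-D3(BJ)/def2-SVP raises the barrier, counted from the reactant at its lowest located minimum, by 2.0 kcal/mol.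

My last stop is the second of them. The saddle point stands at a 34.0 kcal/mol barrier in electronic energy above the reactant at its lowest located minimum at ωB97M-V/def2-TZVP//B3LYP-D3(BJ)/def2-SVP in the gas phase. For the two sides I have a reaction energy of 2.1 kcal/mol in electronic energy between the separate, relaxed molecules of the two sides at ωB97M-V/def2-TZVP//B3LYP-D3(BJ)/def2-SVP in the gas phase. One shift remains to be read. In electronic energy in the gas phase, the change from B3LYP-D3(BJ)/def2-SVP to ωB97M-V/def2-TZVP//B3LYP-D3(BJ)/def2-SVP raises the barrier, counted from the reactant at its lowest located minimum, by 2.6 kcal/mol.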